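`N#CC[C:8]1=[CH:3][CH2:9][S:4](=O)(=O)[C@@H:1]1c1ccccc1`

I start with what is drawn. A phenyl group sits on C1. C1 is bonded to S4. A cyanomethyl group sits on C8, the ring neighbour of C1. C8 also holds the ring double bond to C3. C9 is a methylene end between C3 and S4. S4 carries two oxygens. The ring has five atoms.

I write the reaction down: `N#CC[C:8]1=[CH:3][CH2:9][S:4](=O)(=O)[C@@H:1]1c1ccccc1>>N#CC/[C:8]([CH:3]=[CH2:9])=[CH:1]\c1ccccc1.O=[S:4]=O`.

As drawn, from left to right, this step is a cheletropic loss of sulfur dioxide from a 3-sulfolene to a diene.

Now I read off the changes. C9-S4 breaks. C1-S4 breaks. C3-C8 drops to a single bond. C9-C3 rises to a double bond. C8-C1 rises to a double bond.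

How high is the climb? From the structures alone, the forecaster reasoned that both bonds to sulfur would break in one transition state. A cyclic arrangement of six electrons should ease the climb. The stable sulfone ring and its ordinary single bonds to sulfur should work the other way. The forecaster expected the phenyl group on C1 to lower the barrier somewhat. It thought the cyanomethyl group on C8 would have little effect.

What about the overall energy? The forecaster reasoned that two bonds to sulfur would be traded for one extra carbon-carbon pi bond, so the reaction should cost electronic energy. It expected conjugation with the phenyl group to trim that cost.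

I need numbers now, and I settle the convention. Barriers are counted from the reactant at its lowest located minimum; unless something else is named they are given in electronic energy, in the gas phase, at ωB97M-V/def2-TZVP//B3LYP-D3(BJ)/def2-SVP.

The calculation gives a barrier of 32.6 kcal/mol in electronic energy above the reactant at its lowest located minimum at ωB97M-V/def2-TZVP//B3LYP-D3(BJ)/def2-SVP in the gas phase.

The blind forecast of 32.0 kcal/mol for the barrier in electronic energy above the reactant at its lowest located minimum at ωB97M-V/def2-TZVP//B3LYP-D3(BJ)/def2-SVP in the gas phase lies 0.6 kcal/mol under the calculated value and counts as a hit.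

Next I keep the structures and change the method. Side by side, with the saddle point and the minima on both sides kept as optimised at B3LYP-D3(BJ)/def2-SVP, the barrier in electronic energy above the reactant at its lowest located minimum in the gas phase comes to 19.1 kcal/mol at B3LYP-D3(BJ)/def2-SVP, 27.1 kcal/mol at M06-2X/6-311+G(d,p), 28.3 kcal/mol at ωB97X-D/6-311+G(d,p), 27.6 kcal/mol at ωB97X-D/def2-SVP and 32.6 kcal/mol at ωB97M-V/def2-TZVP.

I take the shifts one at a time. For the first comparison, going from B3LYP-D3(BJ)/def2-SVP to M06-2X/6-311+G(d,p)//B3LYP-D3(BJ)/def2-SVP, in electronic energy in the gas phase, raises the barrier, counted from the reactant at its lowest located minimum, by 8.0 kcal/mol. Turning to the second, going from B3LYP-D3(BJ)/def2-SVP to ωB97X-D/def2-SVP//B3LYP-D3(BJ)/def2-SVP, in electronic energy in the gas phase, raises the barrier, counted from the reactant at its lowest located minimum, by 8.5 kcal/mol. The third remains: going from B3LYP-D3(BJ)/def2-SVP to ωB97X-D/6-311+G(d,p)//B3LYP-D3(BJ)/def2-SVP, in electronic energy in the gas phase, raises the barrier, counted from the reactant at its lowest located minimum, by 9.2 kcal/mol.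

Where does the step lead? The path ends with a 0.1 kcal/mol reaction energy in electronic energy between the minima at the two ends of the path at B3LYP-D3(BJ)/def2-SVP in the gas phase.

The calculation also shows a 13.7 kcal/mol reaction energy in electronic energy between the minima at the two ends of the path at ωB97M-V/def2-TZVP//B3LYP-D3(BJ)/def2-SVP in the gas phase.

I finally note a 16.4 kcal/mol reaction energy in electronic energy between the separate, relaxed molecules of the two sides at ωB97M-V/def2-TZVP//B3LYP-D3(BJ)/def2-SVP in the gas phase.

The blind forecast of 14.0 kcal/mol for the reaction energy in electronic energy between the separate, relaxed molecules of the two sides at ωB97M-V/def2-TZVP//B3LYP-D3(BJ)/def2-SVP in the gas phase lies 2.4 kcal/mol under the calculated value.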